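How does the ketene `O=[C:2]=[CH:4]Cl` add to the aldehyde `C[Si](C)(C)OC[CH:6]=[O:7]` to give `C[Si](C)(C)OC[C@H]1OC(=O)[C@@H]1Cl`, and what happens along the way?

Let us take it slowly and start with the drawing. In the ketene, C2 is the central carbon: it carries the oxygen and is double-bonded to C4. C4 bears the chlorine and one hydrogen. In the aldehyde, C6 is the carbonyl carbon, double-bonded to O7. Next to C6 stands a methylene group, and that methylene group carries the trimethylsilyl ether oxygen. The labelled reaction is `O=[C:2]=[CH:4]Cl.C[Si](C)(C)OC[CH:6]=[O:7]>>C[Si](C)(C)OC[C@@H:6]1[C@@H:4](Cl)[C:2](=O)[O:7]1`. Two bonds form, C4-C6 and C2-O7. C4-C2 drops to a single bond and C6-O7 drops to a single bond. The product holds a four-membered ring with one oxygen in it.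

Now let us reason as a forecaster would from the structures alone. The forecaster reasoned that C2 should be a strongly electrophilic site, with the chlorine on C4 sharpening that character. It reasoned that the lone pair on O7 should be the natural nucleophile, and that C6 would become electrophilic once O7 began to donate. The forecaster expected O7 to reach C2 first and C4-C6 to close only once the carbon-oxygen bond had substantially formed. It concluded that the path should be one elementary step running in two stages. The forecaster judged the transition state to be central because one bond would be largely made and the other barely begun. It argued that the path should pay for separating charge with nothing around to help, and that the chlorine should ease that cost only in part.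

With those thoughts on the table, we can walk along the path. For the energies we meet, unless something else is named, an energy here is an electronic energy at B3LYP-D3(BJ)/def2-SVP in the gas phase, and a barrier is counted from the complex of the two partners. Charges are IAO charges and bond orders are Wiberg bond orders in the IAO basis.

Near the reactant end, the atoms to watch are the pair C4 and C6 and the pair C2 and O7. 3% into the stretch of the path in which the bonds change, the electronic energy at B3LYP-D3(BJ)/def2-SVP in the gas phase stands at 9.6 kcal/mol above the complex of the two partners; C4-C6 is 2.58 Å long (bond order 0.06), C2-O7 is 2.31 Å long (0.07).

How high is the top of the climb? The calculation arrives at a barrier in electronic energy above the complex of the two partners at B3LYP-D3(BJ)/def2-SVP in the gas phase that comes to 18.4 kcal/mol. Right beside it stands a barrier in electronic energy above the complex of the two partners at ωB97M-V/def2-TZVP//B3LYP-D3(BJ)/def2-SVP in the gas phase that comes to 20.1 kcal/mol. On the height itself, the blind forecast of 28.0 kcal/mol for the barrier in electronic energy above the complex of the two partners at B3LYP-D3(BJ)/def2-SVP in the gas phase came out 9.6 kcal/mol too high.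

Where along the path does that top lie? The transition state comes at 32% of the stretch of the path in which the bonds change. The blind forecast that the transition state would be central does not hold: judged by how far the bond changes have come, the transition state is early.

Now compare the two new bonds with each other. How far has each one come at the top? At the transition state, C2-O7 and C4-C6 are about equally far along. And where along the path does each reach its midpoint? C2-O7 is half changed at 41% of the stretch of the path in which the bonds change, and C4-C6 is half changed at 43% of that stretch. Regarding the sequence of the two bonds, the blind forecast that C2-O7 would change before C4-C6 along the path stays open: the calculation does not settle it. The forecast that the path would run in two stages does not hold: the path has a single stage.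

That leaves the product end of the path, where the new ring is in place. 99% into the stretch of the path in which the bonds change, the electronic energy at B3LYP-D3(BJ)/def2-SVP in the gas phase stands at 20.5 kcal/mol below the complex of the two partners; C4-C6 is 1.58 Å long (bond order 0.94), C2-O7 is 1.39 Å long (0.98).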